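Start at the reactant end of the path, where every bond still stands as drawn on the left of `CO[C:5](C(=[OH+])[C:9](F)=[CH2:4])=[CH2:6]>>CO[C:5]1=C(O)[C+:9](F)[CH2:4][CH2:6]1`. The molecule there is the open-chain cation `C=C(F)C(=[OH+])C(=C)OC`, and the product on the right is the cyclic cation `COC1=C(O)[C+](F)CC1`. As drawn, from left to right, this step is a Nazarov cyclisation.

Read the left-hand structure along its backbone of five carbons. In the middle stands the carbon of the protonated carbonyl group; it carries no label, and the formal positive charge is drawn on its oxygen, which also bears a hydrogen. On one side of that carbon stands C5, which bears a methoxy group and is double-bonded to the methylene end C6. On the other side stands C9, which bears a fluorine atom and is double-bonded to the methylene end C4. The carbonyl carbon thus carries two alkene arms, and the arms differ: oxygen on one, fluorine on the other. C4 and C6 carry nothing but hydrogen, two on each.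

Now walk across to the right-hand structure. One bond has to form: C4-C6 is the new bond, and it joins the two methylene ends. The product holds a five-membered ring of carbons. C4-C9 drops to a single bond, and C5-C6 drops to a single bond. No bond breaks outright in this step; the backbone keeps all its carbon-carbon links and gains one.

In the product, C4 and C6 are two neighbouring methylene carbons of the ring. C9 keeps its fluorine and now carries the formal positive charge. C5 keeps its methoxy group and is drawn with a double bond to the old carbonyl carbon, whose oxygen is now a hydroxyl group on a single bond. The new bond joins two carbons that bear only hydrogen, and the substituents stand one atom away from it: the methoxy group on C5, next to C6, and the fluorine on C9, next to C4. The hydroxyl group stands between them, on the ring carbon joined to both C5 and C9.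

How far a bond has come means the share that it has made of its change in Wiberg bond order between the path's two ends; energies are electronic, at B3LYP-D3(BJ)/def2-SVP, in the gas phase, counted from the minimum at the reactant end of the path. The barrier comes to 8.8 kcal/mol, the reaction energy to -37.1 kcal/mol. The saddle point in numbers: C4-C6 2.41 Å (bond order 0.34). There the forming bond has come 30% of its way; in its class, 48 steps computed alike, the median is 43% and eight of ten lie between 32% and 51%: this step lies under the lower end of that span. Of these steps the half with a reaction energy of -4.2 kcal/mol or under has its saddle points at a median of 36%, the other half at 48%: in this class the bonds have come less far at the saddle points of the steps with the lower reaction energies; this step is of the half with the lower reaction energies. Three classes computed alike, in the order of their median reaction energies, each with that median and with the median of how far the bonds have come at its saddle points: a 1,3-dipolar cycloaddition of a nitrile ylide to an alkene, 168 steps: -61.8 kcal/mol, 23%; a 1,3-dipolar cycloaddition of a nitrone to an imine, 39 steps: -12.6 kcal/mol, 44%; this step's class, 48 steps: -4.2 kcal/mol, 43%. Within 11 points of the median of this step's class: there lie eight of ten or more of its steps, and so much a next step of the class has to allow for; less far the lower that next step's reaction energy. At the more reliable ωB97M-V/def2-TZVP the median reaction energy for the 1,3-dipolar cycloaddition of a nitrile ylide to an alkene would be about -70 kcal/mol in place of -61.8 kcal/mol.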